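How does this ring closure run from its drawn structures, and how far does its barrier depend on the kind of calculation?

Let us begin with the groups that the drawing puts on the reacting atoms, in `CCOC(=O)[C:1](/[CH:8]=[N:3]/C)=[N+:7]=[N-:6]>>CCOC(=O)[c:1]1[cH:8][n:3](C)[n:6][n:7]1`.

The step drawn here, read from left to right, is a ring closure of an alpha-diazoimine to a 1,2,3-triazole.

Look at C1 in the reactant. It carries three things: the ethyl ester group, the diazo unit and C8. The diazo unit runs from C1 to N7 and on to N6, with a formal positive charge on N7 and a formal negative charge on N6. C8 bears one hydrogen and is double-bonded to N3, and N3 carries a methyl group. Now read along the backbone: N6, N7, C1, C8, N3. These are five atoms in an open row, and its two ends are N6 and N3. The ester group and the methyl group stand outside this row, and their own bonds are the same on both sides of the arrow.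

What has to change? The two ends of the row join, so N3-N6 forms as the new bond. No bond breaks in the step as drawn. N3-C8 and C1-N7 drop to single bonds, and C8-C1 rises to a double bond. N7 and N6 stay bonded to each other.

The new feature of the product, `CCOC(=O)[c:1]1[cH:8][n:3](C)[n:6][n:7]1`, is a five-membered ring of two carbons and three nitrogens. The formal charges of the diazo unit are gone, and N6 and N7 now stand in the ring bearing no substituent. N3 bears its methyl group between C8 and N6, C8 keeps its hydrogen, and C1 keeps the ethyl ester group.

Electronic energies in the gas phase, barriers from the reactant at its lowest located minimum; both levels on geometries from B3LYP-D3(BJ)/def2-SVP.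

From M06-2X/def2-TZVP to ωB97M-V/def2-TZVP this step's barrier goes from 12.1 kcal/mol to 9.7 kcal/mol: by -2.4 kcal/mol.

Its class, 65 steps computed alike, has a median of -2.4 kcal/mol for that change, with eight of ten from -3.0 kcal/mol to -1.9 kcal/mol: this step lies inside that span.

A next step of this class computed alike: its barrier at M06-2X/def2-TZVP plus the class's median, give or take 0.6 kcal/mol, is what to expect at ωB97M-V/def2-TZVP: it held in eight of ten or more of these steps.

For this step the sum is 9.7 kcal/mol and the barrier at ωB97M-V/def2-TZVP 9.7 kcal/mol: 0.0 kcal/mol apart, within the allowance; without the median added the miss is 2.4 kcal/mol; this step is itself among the 65 steps counted.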